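Which bonds have to be made and broken in `CC(C)(C)O[C:2]1=[C:4](C)[N:9](C)[C:8](=[O:6])[C:5]1=O>>CC(C)(C)O[C:2](/[C:4](C)=[N:9]/C)=[C:5]=O.[C-:8]#[O+:6]`? As drawn, from left to right, this step is a loss of carbon monoxide from a pyrrole-2,3-dione to an imidoylketene. Two bonds break, N9-C8 and C8-C5. No pair of atoms that is unbonded in the reactant becomes bonded, and the four remaining changes are changes of bond order among atoms already joined.

What does the reactant, `C[C:4]1=[C:2](OC(C)(C)C)[C:5](=O)[C:8](=[O:6])[N:9]1C`, look like around these bonds? It is a five-membered ring of four carbons, C2, C4, C8 and C5, and one nitrogen, N9. C2 and C4 share the ring's double bond. C2 bears a tert-butoxy group through its oxygen, and C4 bears a methyl group. N9, between C4 and C8, bears another methyl group. C8 and C5 are adjacent carbonyl carbons: C8 carries O6, and C5 carries the other carbonyl oxygen, which has no label. On its other side C5 is bonded to C2.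

Where does C8 go? Both of the broken bonds are ring bonds of C8, so this atom leaves the ring and takes O6 with it. C8-O6 rises to a triple bond in carbon monoxide, `[C-]#[O+]`.

What is left of the ring? Its four remaining atoms stand in an open chain, `C/[N:9]=[C:4](\C)[C:2](=[C:5]=O)OC(C)(C)C`. C5-C2 rises to a double bond, and C5 with its oxygen is now the ketene end on C2. N9-C4 rises to a double bond, an imine with the methyl groups still on N9 and C4. C2-C4 drops to a single bond, and C2 keeps its tert-butoxy group.

On geometries from B3LYP-D3(BJ)/def2-SVP throughout: electronic energies in the gas phase, with barriers from the reactant at its lowest located minimum. This step's barrier is 53.6 kcal/mol at B3LYP/def2-SVP and 52.4 kcal/mol at B3LYP-D3(BJ)/def2-SVP: it moves by -1.2 kcal/mol. Of its class 125 steps are computed alike: for them that move has a median of -0.6 kcal/mol, and eight of ten lie between -1.1 kcal/mol and -0.2 kcal/mol: this step lies under the lower end of that span. The barrier at B3LYP/def2-SVP with the class's median added came within 0.5 kcal/mol of the barrier at B3LYP-D3(BJ)/def2-SVP in eight of ten or more of these steps: allow for as much on a next step of the class. For this step the sum did not come within the allowance: 53.0 kcal/mol, 0.6 kcal/mol from its barrier at B3LYP-D3(BJ)/def2-SVP; with nothing added the two barriers lie 1.2 kcal/mol apart; this step is one of the 125 steps counted.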